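Read from the drawing, `CC(C)(C)[C:3]1=[CH:5][CH2:9][S:2](=O)(=O)[CH2:8][CH:4]=[CH:1]1>>CC(C)(C)/[C:3]([CH:5]=[CH2:9])=[CH:1]/[CH:4]=[CH2:8].O=[S:2]=O` places the sulfonyl sulfur S2 between two methylene carbons, C8 and C9, in a seven-membered ring, and a tert-butyl group sits on C3. The step drawn here, read from left to right, is a cheletropic loss of sulfur dioxide from a 2,7-dihydrothiepine 1,1-dioxide to a hexa-1,3,5-triene whose middle double bond is cis along the chain. In the reactant, S2 bears two oxygen atoms besides its two ring bonds, and C8 and C9 each bear two hydrogens. C5 stands next to C9 and C4 next to C8, and each of these two carbons bears one hydrogen, as does C1. The ring's two double bonds are C5-C3 and C1-C4, linked through the single bond C3-C1. Two bonds break, C9-S2 and C8-S2, and S2 departs with its two oxygen atoms as `O=S=O`. C9-C5, C3-C1 and C4-C8 each rise to a double bond, while C5-C3 and C1-C4 each drop to a single bond. The ring opens to `[CH2:8]=[CH:4]/[CH:1]=[C:3](\[CH:5]=[CH2:9])C(C)(C)C`, an open chain of six carbons with C8 and C9 as methylene ends, and C3, with its tert-butyl group, now belongs to the new middle double bond C3-C1. Gas phase, electronic energies, barriers from the reactant at its lowest located minimum; the geometries come from B3LYP-D3(BJ)/def2-SVP. At B3LYP/def2-SVP this step's barrier is 20.4 kcal/mol, at B3LYP-D3(BJ)/def2-SVP 22.1 kcal/mol: a move by +1.7 kcal/mol. The median move among 137 steps of its class computed alike is +1.6 kcal/mol; the middle eight tenths reach from +0.9 kcal/mol to +1.8 kcal/mol: this step lies inside that span. For a next step of this class computed alike, add the class's median to its barrier at B3LYP/def2-SVP and allow 0.7 kcal/mol either way for the barrier at B3LYP-D3(BJ)/def2-SVP: it held in eight of ten or more of these steps. Before anything is added, this step's two barriers stand 1.7 kcal/mol apart; the sum comes to 22.0 kcal/mol with the median, 0.1 kcal/mol away: within the allowance. This step is one of the 137 steps counted. This step's barrier is better taken from ωB97M-V/def2-TZVP, which on the same geometries gives 39.2 kcal/mol.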